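The question is what barrier the step `C[C:6](=[CH2:2])[C:5](c1ccc(C#N)cc1)=[N+:8]=[N-:3]>>C[C:6]1=[C:5](c2ccc(C#N)cc2)[N:8]=[N:3][CH2:2]1` has, and where that barrier stands among the steps of its class. C5, the diazo carbon, carries a phenyl ring with a cyano group para to it, and it is bonded to C6 of the alkene. C6 bears a methyl group, and its double bond runs to C2, a methylene end with two hydrogens. The diazo unit runs from C5 through N8, which has the formal positive charge, to N3, which has the formal negative charge. As drawn, from left to right, this step is a 1,5-electrocyclisation of a vinyldiazo compound to a 3H-pyrazole. The chain C2, C6, C5, N8, N3 holds five atoms, with C2 and N3 as its ends. C2-N3 forms between those ends, and the product has a new five-membered ring, with C2 now a saturated carbon between C6 and N3 and with the formal charges on N8 and N3 gone. C2-C6 and C5-N8 drop to single bonds, and C6-C5 rises to a double bond. Gas phase, electronic energies, barriers from the reactant at its lowest located minimum; the geometries come from B3LYP-D3(BJ)/def2-SVP. +1.2 kcal/mol: by so much this step's barrier moves from B3LYP-D3(BJ)/def2-SVP, 23.9 kcal/mol, to ωB97M-V/def2-TZVP, 25.1 kcal/mol. That move has a median of +0.7 kcal/mol in its class (65 steps computed alike) and runs from -0.4 kcal/mol to +1.1 kcal/mol in eight of ten: this step lies over the upper end of that span. A median move of +0.7 kcal/mol is less than the scatter around it: the allowance counts for more than the median; for a next step computed alike expect the barrier at ωB97M-V/def2-TZVP within 1.1 kcal/mol of its barrier at B3LYP-D3(BJ)/def2-SVP plus the class's median: of the steps counted, eight of ten or more bear that out. This step's own barriers, 23.9 kcal/mol at B3LYP-D3(BJ)/def2-SVP and 25.1 kcal/mol at ωB97M-V/def2-TZVP, differ by 1.2 kcal/mol; the class's median added gives a sum of 24.6 kcal/mol, 0.5 kcal/mol away: within the allowance; the allowance is the greater distance from the median to an end of the span, so a step past the end nearer the median may still lie within it. This step does not belong to the 65 steps counted.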